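Which bonds change in the step `c1cc([C@H:9]([CH:3]=[CH2:6])[O:2][C:4]#[N:1])co1>>c1cc(/[CH:9]=[CH:3]/[CH2:6][N:1]=[C:4]=[O:2])co1`, and what does its barrier say for a next step of its class?

In the reactant `[CH2:6]=[CH:3][C@H:9]([O:2][C:4]#[N:1])c1ccoc1`, C9 carries four different substituents: one hydrogen, a furan ring, a vinyl group and the oxygen O2. The furan ring is five-membered, is joined to C9 through a ring carbon that is not bonded to the ring oxygen, and has no other substituent. The vinyl group consists of C3, which bears one hydrogen, and the methylene end C6, which bears two. O2 belongs to the cyanate group: it is bonded to C4, and C4 is triple-bonded to the terminal nitrogen N1. C9 is a stereocentre as drawn.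

As drawn, from left to right, this step is a [3,3]-sigmatropic rearrangement of an allylic cyanate or thiocyanate to an isocyanate or isothiocyanate.

One bond forms and one breaks. The new bond N1-C6 forms between the terminal nitrogen and the methylene end, and O2-C9 breaks, so the cyanate oxygen is detached from the carbon that carries the furan ring. Four further bonds change their order: C4-O2 rises to a double bond, C9-C3 rises to a double bond, C3-C6 drops to a single bond, and N1-C4 drops from a triple to a double bond. At the transition state the reacting atoms N1, C4, O2, C9, C3 and C6 form a ring of six atoms.

The product `[O:2]=[C:4]=[N:1][CH2:6]/[CH:3]=[CH:9]/c1ccoc1` has an isocyanate group on the methylene carbon C6, and C9 now bears the furan ring, one hydrogen and a double bond to C3, drawn trans. It has no stereocentre.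

Barriers from the reactant at its lowest located minimum, in electronic energy, in the gas phase, on geometries optimised at B3LYP-D3(BJ)/def2-SVP.

9.9 kcal/mol at B3LYP/def2-SVP, 9.1 kcal/mol at B3LYP-D3(BJ)/def2-SVP: this step's barrier moves by -0.8 kcal/mol between the two.

For that change the class's median is -1.8 kcal/mol over 165 steps computed alike; eight of ten lie between -2.7 kcal/mol and -0.8 kcal/mol; this step lies at the upper edge of that span.

The barrier at B3LYP/def2-SVP with the class's median added came within 1.0 kcal/mol of the barrier at B3LYP-D3(BJ)/def2-SVP in eight of ten or more of these steps: allow for as much on a next step of the class.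

This step's own sum, 8.1 kcal/mol, misses its barrier at B3LYP-D3(BJ)/def2-SVP by 1.0 kcal/mol: within the allowance.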